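Problem. The vinyl ether amine `C=COCC(C)N` splits into an imine and an epoxide: `C[CH:3]([NH2:2])[CH2:1]O[CH:5]=[CH2:8]>>[H]/[N:2]=[CH:3]\C.O1[CH:5]([CH3:8])[CH2:1]1`. Unless something else is named, an energy here is an electronic energy at B3LYP-D3/TZVP in the gas phase, and a barrier is counted from the reactant as the data set optimised it on its own. The energies are the RGD1 data set's own, at B3LYP-D3/TZVP; the set assigned the saddle point to this reaction with a trained classifier and reports no path followed from it at a DFT level; bond orders and charges are ours, at B3LYP-D3(BJ)/def2-SVP on the data set's geometries. How high is the barrier, and what are the four distances C8-H2, C5-C1, H2-N2 and C1-C3 at the transition state?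

Solution. What has to be known before any number is asked for? The bonds. In the reactant, C3 carries a methyl group, the amino nitrogen N2 and the methylene carbon C1. C1 is bonded to the ether oxygen, and that oxygen is bonded to C5 of the vinyl group, whose outer carbon is C8. In the products, C1 and C5 are both still bonded to the oxygen and are now bonded to each other, so a ring of three atoms has closed. The bond C5-C1 forms. The bond C1-C3 breaks, which separates the two fragments. The hydrogen H2 stands on N2 in the reactant and on C8 in the epoxide's methyl group: H2-N2 breaks and C8-H2 forms. The bond C3-N2 rises to a double bond, and C5-C8 drops to a single bond.

What kind of transition state holds these changes? Counting round N2, H2, C8, C5, C1 and C3 gives a ring of six reacting atoms.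

Where do the atoms stand in that ring? The saddle point shows lengths of 1.78 Å for C8-H2 and 1.72 Å for C5-C1 and 1.09 Å for H2-N2 and 2.34 Å for C1-C3 at the transition state.

Distances alone say nothing on shares of change, and a measure has to be named: charges are IAO charges and bond orders are Wiberg bond orders in the IAO basis, at B3LYP-D3(BJ)/def2-SVP on the data set's geometries. How do the carbon skeleton and the hydrogen transfer compare? For the two forming bonds, the bond order of C8-H2 at the transition state, 0.18, is smaller than that of C5-C1, 0.60. For the two breaking bonds, the bond order of H2-N2 at the transition state, 0.72, is larger than that of C1-C3, 0.31. As shares of each bond's own change, C5-C1 has made 60% of its change in bond order at the transition state, and C1-C3 has made 68% of its change in bond order. For the hydrogen, C8-H2 has made 19% of its change in bond order, and H2-N2 has made 23% of its change in bond order. How even is the whole? The calculation gives a synchronicity of 0.66 at the transition state.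

Does H2 carry charge between its two partners? The calculation gives 0.24 e on H2 at the transition state, -0.41 e on N2 and -0.48 e on C8.

Now the height. For this step the calculation gives an 83.1 kcal/mol barrier in electronic energy at B3LYP-D3/TZVP in the gas phase (above the reactant as the data set optimised it on its own). Where do the products stand? The calculation gives a reaction energy of 24.8 kcal/mol in electronic energy at B3LYP-D3/TZVP in the gas phase (between the molecules of the two sides, each as the data set optimised it on its own). And the way back? It has a reverse barrier of 58.3 kcal/mol in electronic energy at B3LYP-D3/TZVP in the gas phase (above the separate products, each as the data set optimised it on its own).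

The answer: a barrier of 83.1 kcal/mol in electronic energy at B3LYP-D3/TZVP in the gas phase (above the reactant as the data set optimised it on its own); C8-H2 at 1.78 Å and C5-C1 at 1.72 Å and H2-N2 at 1.09 Å and C1-C3 at 2.34 Å at the transition state.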